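Look at what sits on the reacting atoms in `CC(=O)[N-:1][N+:8](C)=[CH2:7].CCC[CH:9]=[CH2:4]>>CCC[C@H:9]1[CH2:7][N:8](C)[N:1](C(C)=O)[CH2:4]1`. As drawn, from left to right, this step is a 1,3-dipolar cycloaddition of an azomethine imine to an alkene. In the azomethine imine `CC(=O)[N-:1][N+:8](C)=[CH2:7]`, N1 carries the formal negative charge and an acetyl group, and the middle atom N8 carries the formal positive charge and a methyl group. N8 is double-bonded to C7, a methylene end with two hydrogens. The alkene `CCC[CH:9]=[CH2:4]` is a terminal one: C4 is a methylene end with two hydrogens, and C9 bears one hydrogen and a propyl chain. Two bonds form, C7-C9 and N1-C4. C7-N8 drops to a single bond, and C9-C4 drops to a single bond. The transition state of this step has the exo shape, with the propyl group as the reference group. The product `CCC[C@H:9]1[CH2:7][N:8](C)[N:1](C(C)=O)[CH2:4]1` holds a new five-membered ring and no formal charges; C9 is now a stereocentre bearing the propyl chain, and C4 and C7 are ring methylenes. Both barriers are electronic energies in the gas phase, counted from the separated molecules, on geometries from B3LYP-D3(BJ)/def2-SVP. From B3LYP-D3(BJ)/def2-SVP to B3LYP-D3(BJ)/def2-TZVP this step's barrier goes from 7.3 kcal/mol to 10.8 kcal/mol: by +3.5 kcal/mol. Eight of ten of the 97 steps of its class computed alike show a move between +3.5 kcal/mol and +5.0 kcal/mol, with a median of +4.2 kcal/mol: this step lies at the lower edge of that span. Take the barrier at B3LYP-D3(BJ)/def2-SVP of a next step computed alike and add the median of its class; the barrier at B3LYP-D3(BJ)/def2-TZVP should lie within 0.8 kcal/mol of that: of the steps counted, eight of ten or more bear that out. This step's own two misses: 3.5 kcal/mol with nothing added, 0.7 kcal/mol with the median added (11.5 kcal/mol against 10.8 kcal/mol); the second is within the allowance. This step belongs to the 97 steps counted.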